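`[H]/N=[C:6](/C)[CH2:2][C:7](C)(C)[OH:5]`

C6-O5 forms, while C2-C6 and C7-O5 break, in this reaction: `[H]/N=[C:6](/C)[CH2:2][C:7](C)(C)[OH:5]>>C[C:7](C)=[CH2:2].[H]/N=[C:6](/C)[OH:5]`. The class of this step gathers steps that start from one molecule, drawn from two public data sets and recomputed at one level, in each of which, as here, a carbon-oxygen bond forms, a carbon-carbon bond breaks, a carbon-oxygen bond breaks and a carbon-carbon single bond becomes a double bond. In the steps of one class the same bonds change and the same ones share an atom; the members have at most 10 non-hydrogen atoms. The reactant is one open chain that holds an imine and a tertiary alcohol. C6 is the imine carbon: it carries a methyl group, a double bond to a nitrogen with one hydrogen on it, and a single bond to the methylene carbon C2. C2 bears two hydrogens and links C6 to C7. C7 is the alcohol carbon, with two methyl groups and the hydroxyl oxygen O5, and O5 bears one hydrogen. O5 and C6 are joined through C7 and C2 and have no bond to each other in the reactant. In the same step, C7-C2 rises to a double bond. At the saddle point, C2, C6, O5 and C7 form a ring of four atoms. Two molecules result. One is isobutene, whose new double bond joins the methylene end C2 to C7, which bears the two methyl groups. The other is acetimidic acid, in which C6 bears the hydroxyl oxygen O5 in place of C2. The two barriers told here count from the minimum at the reactant end of the path; in this class one molecule passes through the saddle point; all at B3LYP-D3(BJ)/def2-SVP in the gas phase, the geometries and harmonic frequencies too. No vibration is ever at rest; what all of them keep at absolute zero is the zero-point energy, and its change enters the barrier. This step's barrier is 72.3 kcal/mol in electronic energy and 68.9 kcal/mol with zero-point energy: a correction of -3.4 kcal/mol. Four in five of 325 counted steps of the class show a correction from -4.3 kcal/mol to -2.0 kcal/mol, median -3.1 kcal/mol; this step's correction lies inside that range. To estimate a further step of this class, take 3.1 kcal/mol off its electronic barrier and expect to be within 1.2 kcal/mol, as for at least four in five counted steps. Tried on this step: 72.3 kcal/mol with 3.1 kcal/mol taken off comes to 69.2 kcal/mol; the calculation gives 68.9 kcal/mol: 0.3 kcal/mol off, inside the margin.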